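In the reaction `C[C@@H:4]1[CH:8]=[C:6](c2ccccc2Cl)[CH2:2][C:7]1=[O:3]>>C/[CH:4]=[CH:8]/[C:6](c1ccccc1Cl)=[CH2:2].[C-:7]#[O+:3]`, the carbonyl carbon C7 has two ring neighbours: C4, which bears a methyl group and one hydrogen, and the methylene carbon C2. An ortho-chlorophenyl group sits on C6, next to C2. The step drawn here, read from left to right, is a cheletropic loss of carbon monoxide from a cyclic ketone to a diene. The five ring atoms of the reactant are C7, C4, C8, C6 and C2, and C4 is its one stereocentre. The ring's carbon-carbon double bond joins C8 and C6, and C8 bears one hydrogen. Both ring bonds to the carbonyl carbon are lost: C4-C7 breaks and C2-C7 breaks. This releases C7 and O3 as carbon monoxide, `[C-:7]#[O+:3]`, in which C7-O3 rises to a triple bond, with a formal negative charge on C7 and a formal positive charge on O3. The four remaining ring carbons make up the open chain of the diene `[CH2:2]=[C:6](/[CH:8]=[CH:4]/C)c1ccccc1Cl`. In this chain C4-C8 rises to a double bond, C8-C6 drops to a single bond, and C6-C2 rises to a double bond, with C2 as a methylene end. The C4-C8 double bond is drawn trans, with the methyl group on C4 and C6 on opposite sides. The structures are the gas-phase ones throughout, and a solvent model is laid on them in single-point calculations; barriers are told in electronic energy, at B3LYP-D3(BJ)/def2-SVP; barriers are heights above the reactant at its lowest located minimum. This step's barrier stands at 52.1 kcal/mol in the gas phase and at 53.7 kcal/mol in a conductor-like polarizable continuum model of acetonitrile; the shift with the change of medium is +1.6 kcal/mol. Looking at all 453 counted steps of this class, the median of the shifts is +1.9 kcal/mol, and +1.0 kcal/mol to +2.4 kcal/mol is the span of eight in ten; this step is one of the counted; it lies within that span. As for a further step of this class, add 1.9 kcal/mol to the value in the gas phase, and the result estimates that step's barrier in the conductor-like model of acetonitrile; the margin on that is 0.9 kcal/mol, the span's greatest distance from the median; that margin is on the change of medium alone. With this step's own numbers the rule reads 52.1 kcal/mol plus 1.9 kcal/mol, or 54.0 kcal/mol; computed in the conductor-like model of acetonitrile, the barrier is 53.7 kcal/mol, a distance of 0.3 kcal/mol, inside the margin; had nothing been added, 1.6 kcal/mol would lie between the two.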